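`[CH:2]#[N+:5][NH-:7].CCC/[CH:4]=[CH:3]\C`

The terminal carbon C2 of `[CH:2]#[N+:5][NH-:7]` carries one hydrogen and is triply bonded to N5, which bears the formal positive charge. N5 is joined in turn to N7, which carries one hydrogen and the formal negative charge. In `CCC/[CH:4]=[CH:3]\C` the double bond joins C4, which carries a propyl group, to C3, which carries a methyl group, and each of these two carbons also has one hydrogen. The reaction as drawn is `[CH:2]#[N+:5][NH-:7].CCC/[CH:4]=[CH:3]\C>>CCC[C@@H:4]1[CH:2]=[N:5][NH:7][C@@H:3]1C`.

The step drawn here, read from left to right, is a 1,3-dipolar cycloaddition of a nitrile imine to an alkene.

Two bonds form, C2-C4 and N7-C3. C4-C3 drops to a single bond, and C2-N5, a triple bond on the left, is drawn as a double bond on the right. The product is a ring of five atoms, C2, N5, N7, C3 and C4, with the propyl group on C4 and the methyl group on C3. At the saddle point between the two sides, the reacting atoms form a ring of five atoms. That saddle point and the minima on both sides were optimised at B3LYP-D3(BJ)/def2-SVP, and every other level is a single point on those geometries. How high is the barrier of this step at each level, and how far does the number differ from one level to another?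

The level is B3LYP-D3(BJ)/def2-SVP in the gas phase, the energies are given in electronic energy and a barrier is counted from the separated molecules, unless something else is named. The shifts come first, beginning with the two single points that share one functional and differ in basis set. For the first of this pair, with B3LYP-D3(BJ)/def2-SVP as the reference, M06-2X/6-31G(d)//B3LYP-D3(BJ)/def2-SVP gives a barrier, counted from the separated molecules, that is 1.3 kcal/mol higher, in electronic energy in the gas phase. For the second, with B3LYP-D3(BJ)/def2-SVP as the reference, M06-2X/def2-TZVP//B3LYP-D3(BJ)/def2-SVP gives a barrier, counted from the separated molecules, that is 4.6 kcal/mol higher, in electronic energy in the gas phase. The next single point keeps the basis set of the geometry's own level and changes the functional, and here, with B3LYP-D3(BJ)/def2-SVP as the reference, PBE0-D3(BJ)/def2-SVP//B3LYP-D3(BJ)/def2-SVP moves the barrier, counted from the separated molecules, by no more than 0.2 kcal/mol, in electronic energy in the gas phase: the two values count as about the same. The remaining single point differs in both functional and basis set: with B3LYP-D3(BJ)/def2-SVP as the reference, ωB97X-D/6-311+G(d,p)//B3LYP-D3(BJ)/def2-SVP gives a barrier, counted from the separated molecules, that is 2.8 kcal/mol higher, in electronic energy in the gas phase.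

Now the barriers themselves, in the same order of levels, with the geometry's own level in front. Keeping the structures of the saddle point and of the minima on both sides as B3LYP-D3(BJ)/def2-SVP gave them, the barrier in electronic energy above the separated molecules in the gas phase is 6.4 kcal/mol at B3LYP-D3(BJ)/def2-SVP, 7.7 kcal/mol at M06-2X/6-31G(d), 11.0 kcal/mol at M06-2X/def2-TZVP, 6.2 kcal/mol at PBE0-D3(BJ)/def2-SVP and 9.2 kcal/mol at ωB97X-D/6-311+G(d,p).

What, then, lies between the separated reactants and the relaxed ring? In the same order of levels, the step has a reaction energy of -62.2 kcal/mol in electronic energy between the separate, relaxed molecules of the two sides at B3LYP-D3(BJ)/def2-SVP in the gas phase. Next stands a reaction energy of -72.2 kcal/mol in electronic energy between the separate, relaxed molecules of the two sides at M06-2X/6-31G(d)//B3LYP-D3(BJ)/def2-SVP in the gas phase. Then comes a reaction energy of -65.0 kcal/mol in electronic energy between the separate, relaxed molecules of the two sides at M06-2X/def2-TZVP//B3LYP-D3(BJ)/def2-SVP in the gas phase. Behind these stands a reaction energy of -71.2 kcal/mol in electronic energy between the separate, relaxed molecules of the two sides at PBE0-D3(BJ)/def2-SVP//B3LYP-D3(BJ)/def2-SVP in the gas phase. The series closes with a reaction energy of -68.5 kcal/mol in electronic energy between the separate, relaxed molecules of the two sides at ωB97X-D/6-311+G(d,p)//B3LYP-D3(BJ)/def2-SVP in the gas phase.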